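Look at what sits on the reacting atoms in the reaction as drawn: `CC(=O)[C:2]#[N+:7][S-:5].CC(C)(C)[C:8]#[CH:3]>>CC(=O)[c:2]1[n:7][s:5][cH:3][c:8]1C(C)(C)C`. An acetyl group sits on C2, a tert-butyl group sits on C8, and C3 carries one hydrogen. The step drawn here, read from left to right, is a 1,3-dipolar cycloaddition of a nitrile sulfide to an alkyne. What is each molecule? On the left, `CC(=O)[C:2]#[N+:7][S-:5]` is an open chain in which C2 is triple-bonded to N7; N7 carries a formal positive charge, and S5, bonded to N7, carries a formal negative charge. The second reactant, `[CH:3]#[C:8]C(C)(C)C`, has its triple bond between C8 and C3, and C3 is the terminal carbon. What stands on the right? One neutral molecule, `CC(=O)[c:2]1[n:7][s:5][cH:3][c:8]1C(C)(C)C`. It holds a five-membered ring of three carbons, one nitrogen and one sulfur. Which bonds are new? C2-C8 forms, and S5-C3 forms, and these two new bonds tie the ends of the first reactant to the two alkyne carbons. The ring runs C2, N7, S5, C3, C8 and back to C2. Which bonds are gone? The triple bonds C2-N7 and C8-C3 are no longer drawn as triple; each pair of atoms stays joined as a ring bond. The formal charges on N7 and S5 are gone as well. Electronic energies in the gas phase are used throughout; each reaction energy is taken between the separate, relaxed molecules of the two sides; the geometries come from B3LYP-D3(BJ)/def2-SVP and stay the same at both levels. This step's reaction energy is -83.1 kcal/mol at B3LYP-D3(BJ)/def2-SVP and -78.7 kcal/mol at B3LYP-D3(BJ)/def2-TZVP; the shift is +4.4 kcal/mol. In this class, with 396 steps counted, the median shift is +3.0 kcal/mol and eight of ten fall between +1.8 kcal/mol and +4.3 kcal/mol; this step, one of those counted, lies over that span. On a further step of the class, the reaction energy at B3LYP-D3(BJ)/def2-TZVP is estimated as the one at B3LYP-D3(BJ)/def2-SVP plus 3.0 kcal/mol; the margin is 1.3 kcal/mol, as far as that span reaches from the median; what the margin covers is the shift's spread among the counted steps, not the error of either level. This step by the rule: -83.1 kcal/mol plus 3.0 kcal/mol comes to -80.1 kcal/mol, against -78.7 kcal/mol at B3LYP-D3(BJ)/def2-TZVP, a gap of 1.4 kcal/mol, outside the margin. B3LYP-D3(BJ)/def2-TZVP puts this step's reaction energy too high: on the same geometries ωB97M-V/def2-TZVP gives -89.4 kcal/mol.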